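The groups around the reacting atoms can be read off the step as drawn: `C([CH:1]=[CH2:5])N(C(c1cc(ccc1)OC)=O)c1c(F)cc(Oc2ccc(cc2)O)c[c:8]1>>c1(Oc2cc(c3[c:8](c2)[C@@H:1]([CH2:5])CN3C(c2cccc(c2)OC)=O)F)ccc(O)cc1`. C8 is the aryl carbon that bears the unpaired electron. One of its ring neighbours carries the amide nitrogen, and the other carries a hydrogen. The fluorine sits on the ring carbon next to the one with the nitrogen, and the aryloxy group, with its para hydroxyl, stands on the ring carbon two bonds from C8. The same nitrogen also carries the acyl group with its methoxy-substituted ring and the allyl group, whose methylene carbon is attached to C1. C1 bears one hydrogen and is double-bonded to C5, a terminal methylene carbon.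

The change drawn is an attack of an aryl radical on an allyl group that makes a five-membered ring.

In the drawn product C8 is bonded to C1, and C5 lies outside the new ring as a methylene carbon with the unpaired electron. The C1-C8 bond forms, the C5-C1 bond becomes single, and the drawn structures show no bond that breaks.

How far apart are C1 and C8 in the transition structure, and how far has the C5-C1 distance moved from that of the double bond? The transition state has a C1-C8 separation of 2.29 Å in the transition structure, beside C5-C1 measuring 1.35 Å at the transition state. For the second of these bonds the computation yields C5-C1 at 1.32 Å at the path's start and a C5-C1 distance of 1.48 Å at the product end. For the new bond it has a C1-C8 distance of 1.52 Å in the path's last minimum.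

How high is the barrier to this closure, and where does the whole step come out? Here, the measure is gas-phase free energy (Grimme's treatment of low modes, at 298 K and 1 atm), from the minimum on the reactant side. Both geometries and energies were taken from OrbMol v2, which is a neural network potential. The calculation shows a 4.0 kcal/mol barrier for the closure. The step comes out with a -31.0 kcal/mol reaction energy from the first minimum to the last. The barrier rests on a single initial conformer. The potential aims to copy ωB97M-V in def2-TZVPD.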